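`Clc1cccc([N:6]=[N+:1]=[N-:2])c1.N#CC[CH:3]=[CH2:9]`

The ring of atoms in which the bonds change has five members, N6, N1, N2, C3 and C9, and it stands on the product side of `Clc1cccc([N:6]=[N+:1]=[N-:2])c1.N#CC[CH:3]=[CH2:9]>>N#CC[C@@H:3]1[N:2]=[N:1][N:6](c2cccc(Cl)c2)[CH2:9]1`. The step drawn here, read from left to right, is a 1,3-dipolar cycloaddition of an azide to an alkene. On the left are two molecules. One is an aryl azide, `[N-:2]=[N+:1]=[N:6]c1cccc(Cl)c1`: a chain of three nitrogen atoms, N6, N1 and N2, with a formal positive charge on the middle atom N1 and a formal negative charge on the outer atom N2. N6 bears a benzene ring, and that ring carries a chlorine atom meta to N6. The other molecule is allyl cyanide, `[CH2:9]=[CH:3]CC#N`, whose carbon-carbon double bond joins C9, a methylene end, to C3. C3 bears a cyanomethyl group. On the right is one molecule, the triazoline `N#CC[C@H:3]1[CH2:9][N:6](c2cccc(Cl)c2)[N:1]=[N:2]1`, which has no formal charges. Two bonds are new. N6-C9 forms between the nitrogen atom that bears the aryl group and the methylene end, and N2-C3 forms between the outer nitrogen atom and the carbon atom that bears the cyanomethyl group. No pair of atoms bonded on the left is parted on the right. N6-N1 drops to a single bond, and C9-C3 drops to a single bond. In the product as drawn, C3 is a stereocentre, with one configuration shown. In this class two molecules become one; each reaction energy is the difference between the separate, relaxed molecules of the two sides: what the product side has, less what the reactant side has; geometries, harmonic frequencies and energies are all computed at B3LYP-D3(BJ)/def2-SVP in the gas phase. This step's reaction energy: -29.3 kcal/mol in electronic energy, -25.1 kcal/mol with zero-point energy; the correction is +4.2 kcal/mol. Every vibration keeps some energy even at absolute zero, its zero-point energy; one molecule made from two has more vibrations than the two had together. For the 22,029 computed steps of whatever class in which two molecules become one, the largest with 28 non-hydrogen atoms, the corrections have their median at +4.5 kcal/mol; +3.4 kcal/mol to +5.6 kcal/mol holds four in five; a step of an unknown class can go by this: add 4.5 kcal/mol to its electronic reaction energy, give or take 1.1 kcal/mol. That margin comes from the classes counted, most of them cycloadditions, and holds less often outside them. In this one class 636 steps are counted: median correction +4.0 kcal/mol, four fifths of them between +3.6 kcal/mol and +4.5 kcal/mol; the step told here stands inside that range. With the class known, add 4.0 kcal/mol to a further step's electronic reaction energy to get the one with zero-point energy, with a margin of 0.5 kcal/mol, that range's farthest reach from its median; it is the correction's spread that the margin measures: how accurate the reaction energy is at this level is another matter. The coarser rule, worked on this step, gives -24.8 kcal/mol where the calculation has -25.1 kcal/mol: 0.3 kcal/mol apart, inside the coarser rule's margin of 1.1 kcal/mol. The class's rule on this step: -29.3 kcal/mol plus 4.0 kcal/mol gives -25.3 kcal/mol, 0.2 kcal/mol from the computed -25.1 kcal/mol, inside the class's margin of 0.5 kcal/mol; here the class's rule comes nearer.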